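Look at the board with me: `Fc1ccc(-c2cn[c:9]([N:5]=[N+:3]=[N-:4])[n:8]c2)cc1>>Fc1ccc(-c2cn[c:9]3[n:5][n:3][n:4][n:8]3c2)cc1`. The step drawn here, read from left to right, is an azide-tetrazole ring closure.

Which bonds have to be made, and which broken? You make one, N8-N4, and as drawn you break none. What are the two ends of that new bond? N4 is the terminal nitrogen of the azide group, and N8 is a ring nitrogen of the pyrimidine. Where does the azide group sit? It is attached to C9 through N5, with N3 in the middle of the chain, and C9 is the ring carbon beside N8. Read the whole reactant and you have a pyrimidine with that azide group on C9 and a fluorophenyl group on the ring carbon across from C9.

What do the formal charges look like? The reactant is drawn with a plus on N3 and a minus on N4, and the product is drawn with neither. Now read the product. It has two fused rings: a new five-membered ring of C9, N5, N3, N4 and N8, which is four nitrogens and one carbon, and the six-membered ring, which shares C9 and N8 with it. What about the bonds of the old chain? C9-N5, drawn single in the reactant, gains double-bond character in the product, while N5-N3, drawn double in the reactant, loses double-bond character. N3-N4, drawn double in the reactant, now stands in the new ring, right beside N8-N4.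

In this class one molecule becomes another; the geometries, the harmonic frequencies and the energies all come from one level, B3LYP-D3(BJ)/def2-SVP in the gas phase; the two reaction energies told here are taken between the reactant and the product, each at its lowest located minimum, as the product side's energy less the reactant side's; 298.15 K, every species an ideal gas at 1 atm. This step's reaction energy: 6.3 kcal/mol in electronic energy, 8.3 kcal/mol in free energy; the correction is +2.0 kcal/mol. The entropy term alone comes to +1.8 kcal/mol: as many molecules leave as entered, and what changes is mostly vibration; beside the entropy term stands +0.2 kcal/mol of zero-point energy and thermal enthalpy. Across all classes, over 14,077 computed steps in which one molecule becomes another (none larger than 26 non-hydrogen atoms), the median of the corrections is 0.0 kcal/mol and four in five fall between -1.7 kcal/mol and +2.8 kcal/mol; so a step of no known class is estimated by its electronic reaction energy unchanged, with 2.8 kcal/mol as the margin. Set apart as this class, 401 counted steps show a median correction of +2.2 kcal/mol, with +1.9 kcal/mol to +2.7 kcal/mol for four in five; the step told here stands inside that range. Knowing the class sharpens the estimate: add 2.2 kcal/mol to the electronic reaction energy of a further step to reach the one in free energy, margin 0.5 kcal/mol (how far that range reaches from its median); what the margin covers is the correction's spread, not the error of a reaction energy. Here the rule by the count of molecules leaves 6.3 kcal/mol as it stands, and the calculation gives 8.3 kcal/mol: a gap of 2.0 kcal/mol, inside that rule's margin of 2.8 kcal/mol. With the class known, 6.3 kcal/mol plus 2.2 kcal/mol comes to 8.5 kcal/mol, which leaves 0.2 kcal/mol to the computed 8.3 kcal/mol, inside the class's margin of 0.5 kcal/mol; on this step the class's rule is the closer of the two.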